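The forecaster could see the drawn structures and the bonds that change, and it could see no number from the calculation. Here is the drawing it had: `C=C/[CH:5]=[CH:1]\[CH:9]=[CH:4]/[CH2:2]C1CCCC1>>C=C[CH2:5]/[CH:1]=[CH:9]\[CH:4]=[CH:2]\C1CCCC1`.

The step drawn here, read from left to right, is a [1,5]-sigmatropic hydrogen shift.

Reading the drawing as one would at the desk, H2 starts on C2, the carbon that also bears the cyclopentyl group, and ends on C5, at the other end of the chain C2-C4-C9-C1-C5. H2-C2 breaks and H2-C5 forms. C2-C4 and C9-C1 are single bonds on the left and rise to double bonds on the right, while C4-C9 and C1-C5 drop to single bonds. C5 also carries a vinyl group. On the left, the chain and that vinyl group make three double bonds in an unbroken row. On the right, C5 is a saturated methylene standing between the vinyl group and a diene, and the cyclopentyl group now sits on an alkene carbon.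

The forecaster reasoned that the hydrogen must bridge two carbons through a cyclic transition state, and that this arrangement should cost energy. It thought that losing the unbroken row of double bonds should add to that cost. It argued that the cyclopentyl group on C2 should ease the removal of H2 slightly. It assumed that part of the vinyl conjugation would stay in the transition state and offset part of the loss. The forecaster judged that the loss would outweigh those mild assists. It concluded that the barrier would lie a little above that of an unsubstituted pentadiene.

The forecaster pictured the transition state with two partial carbon-hydrogen bonds of nearly equal length. It expected the step to be mildly uphill. It reasoned that this should displace the transition state slightly toward the product and leave H2-C2 a bit longer than H2-C5. It concluded that the displacement would be small and the position central.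

Now the energies. What follows is electronic energy at ωB97M-V/def2-TZVP on geometries from B3LYP-D3(BJ)/def2-SVP in the gas phase, with each barrier counted from the reactant at its lowest located minimum, wherever nothing else is named. The two ends of the step come out with a 2.5 kcal/mol reaction energy between the reactant and the product, each at its lowest located minimum, in electronic energy at ωB97M-V/def2-TZVP//B3LYP-D3(BJ)/def2-SVP in the gas phase. For the climb the calculation gives a barrier that comes to 41.8 kcal/mol above the reactant at its lowest located minimum, in electronic energy at ωB97M-V/def2-TZVP//B3LYP-D3(BJ)/def2-SVP in the gas phase. The blind forecast of 37.0 kcal/mol for the barrier in electronic energy above the reactant at its lowest located minimum at ωB97M-V/def2-TZVP//B3LYP-D3(BJ)/def2-SVP in the gas phase turned out 4.8 kcal/mol too low.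

Next comes the geometry around the moving hydrogen. The optimised reactant has H2-C2 measuring 1.10 Å at the reactant end of the path. The calculated geometry then has H2-C2 measuring 1.43 Å at the transition state. The forecast of 1.44 Å for H2-C2 turned out 0.01 Å too long, which counts as a hit. On the receiving side there is H2-C5 measuring 1.49 Å. The forecast of 1.40 Å for H2-C5 turned out 0.09 Å too short, which counts as a hit. Side by side, H2-C2 at the transition state, 1.43 Å, is shorter than H2-C5, 1.49 Å. The path ends with H2-C5 measuring 1.11 Å at the product end of the path.

To follow the electrons, a chemist wants charges and bond orders as well. Bond orders are Wiberg bond orders in the IAO basis and charges are IAO charges, at B3LYP-D3(BJ)/def2-SVP. H2 itself shows a charge of 0.13 e on H2 at the reactant end of the path and then a charge of 0.13 e on H2 at the transition state. C2, which gives up the hydrogen, shows a charge of -0.24 e on C2 at the reactant end of the path and then a charge of -0.18 e on C2 at the transition state. C5, which takes it, shows a charge of -0.15 e on C5 at the reactant end of the path and then a charge of -0.21 e on C5 at the transition state.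

Along the chain, the links drawn single on the left show C2-C4 with a bond order of 1.39 and C9-C1 with a bond order of 1.53. The links drawn double on the left show C4-C9 with a bond order of 1.39 and C1-C5 with a bond order of 1.30. The bonds to the hydrogen show H2-C5 with a bond order of 0.42 and H2-C2 with a bond order of 0.47. Along the path the bonds change in one stage, and along the path H2-C2 and H2-C5 change together.

That leaves the look of the transition state. H2-C5 has made 45% of its change in bond order at the transition state, and H2-C2 has made 51% of its change in bond order. The two forming and breaking bonds have made 48% of their change in bond order on average, with a synchronicity of 0.94 at the transition state. The blind forecast that the transition state would be central holds: the saddle point is central.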